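Take nothing on trust, and start at the reactant end of the path, where only the drawn structures speak. The reaction as drawn is `C/[CH:8]=[N+:1](/C)[O-:3].CO/[CH:6]=[CH:2]/C>>CO[C@@H:6]1[O:3][N:1](C)[C@H:8](C)[C@H:2]1C`. The step drawn here, read from left to right, is a 1,3-dipolar cycloaddition of a nitrone to an alkene.

What exactly stands on the left? In `C/[CH:8]=[N+:1](/C)[O-:3]` the carbon C8 carries a methyl group and a hydrogen and is double-bonded to N1. N1 carries the second methyl group and O3, with the formal positive charge on N1 and the formal negative charge on O3. In `CO/[CH:6]=[CH:2]/C` the carbon C6 carries a methoxy group, C2 carries a methyl group, and a double bond joins the two. In the drawing, nothing yet links the two molecules.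

What stands on the right? One ring of five atoms, O3, N1, C8, C2 and C6, and reading round it tells what the drawing demands. C8-C2 forms, O3-C6 forms, C8-N1 drops to a single bond, and C2-C6 drops to a single bond. The formal charges on N1 and O3 are gone from the drawing. The calculation follows the endo path, with the methyl group as the reference group.

A drawing gives no heights and no distances, so the terms of any number must be pinned down first. Throughout, here the level is B3LYP-D3(BJ)/def2-SVP in the gas phase, energies are told in electronic energy and a barrier is measured from the complex of the two partners, save where something else is named. Likewise, by bond order is meant the Wiberg bond order in the IAO basis, by charge the IAO charge.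

Where on the path does the transition state lie? The transition state lies at 40% of the stretch of the path in which the bonds change. For the atoms C8, C2, O3 and C6, at 40% of the stretch of the path in which the bonds change, the electronic energy at B3LYP-D3(BJ)/def2-SVP in the gas phase is 16.8 kcal/mol above the complex of the two partners, with C8-C2 at 2.12 Å (bond order 0.42), O3-C6 at 2.21 Å (0.29).

How high is the barrier, then, and does one level of theory stand alone on it? The calculation gives a 16.8 kcal/mol barrier in electronic energy above the complex of the two partners at B3LYP-D3(BJ)/def2-SVP in the gas phase, with a 20.2 kcal/mol barrier in electronic energy above the complex of the two partners at ωB97M-V/def2-TZVP//B3LYP-D3(BJ)/def2-SVP in the gas phase standing beside it.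

Is this transition state early or late, and by what yardstick? Early or late is judged here by the bond orders: on average the two forming bonds have come 36% of their way at the transition state (early under 40%, late over 60%), which makes it early; the place on the way, in per cent of the stretch, is a second measure. The path runs in one stage.

What are the lengths and orders of C8-C2 and O3-C6 on the far side of the pass? At 97% of the stretch of the path in which the bonds change, the electronic energy at B3LYP-D3(BJ)/def2-SVP in the gas phase is 15.8 kcal/mol below the complex of the two partners, with C8-C2 at 1.57 Å (bond order 0.95), O3-C6 at 1.55 Å (0.85). From the point at 97% of that stretch the energy has 9.7 kcal/mol yet to fall to the minimum at the product end of the path. The step as drawn comes to a -25.5 kcal/mol reaction energy in electronic energy between the minima at the two ends of the path at B3LYP-D3(BJ)/def2-SVP in the gas phase.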